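`C[B:6](C)[CH2:5]/[CH:3]=[CH:9]/Cc1ccccc1`

Start at the boron. In every member B6 carries two methyl groups and a third bond to the methylene carbon C5. C5 is joined to C3, C3 is double-bonded to C9, and C9 bears one hydrogen and the group that varies. The benzyl member shows the whole change: `C[B:6](C)[CH2:5]/[CH:3]=[CH:9]/Cc1ccccc1>>C[B:6](C)[C@H:9](Cc1ccccc1)[CH:3]=[CH2:5]`. B6 leaves one end of this three-carbon chain and arrives at the other. The same step stands for all ten members: B6-C9 forms, B6-C5 breaks, C5-C3 rises to a double bond and C3-C9 drops to a single bond. The two methyl groups stay on B6, and C3 keeps its one hydrogen. C5 ends as the methylene end of a new double bond, and C9 ends with four different groups on it: boron, C3, a hydrogen and the varying group.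

What differs sits on C9, the carbon that takes up boron, and nowhere else. Three sorts of group stand there as drawn. In the benzyl member, `C[B:6](C)[CH2:5]/[CH:3]=[CH:9]/Cc1ccccc1`, a methylene carbon lies between C9 and a benzene ring. In seven members a benzene ring is bonded straight to C9: the 3-nitrophenyl, 4-cyanophenyl, 4-nitrophenyl, 4-bromophenyl, 4-methylphenyl, 3-cyanophenyl and pentafluorophenyl members, among them `C[B:6](C)[CH2:5]/[CH:3]=[CH:9]/c1ccc(C)cc1`. Four of these rings carry one group opposite the link to C9, two carry one group with a single ring carbon between it and the link, and in the pentafluorophenyl member all five free ring positions hold fluorine. In the methyl member, `C/[CH:9]=[CH:3]/[CH2:5][B:6](C)C`, and the trifluoromethyl member, `C[B:6](C)[CH2:5]/[CH:3]=[CH:9]/C(F)(F)F`, a single carbon stands on C9, with three hydrogens or three fluorines respectively. The four reacting atoms B6, C5, C3 and C9 are the same throughout, and the group on C9 is the one thing that varies. What happens to the barrier from member to member, and what else moves with it?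

How high is the barrier? Now the energies: barriers are counted from the minimum at the reactant end of the path; unless something else is named they are given in electronic energy, in the gas phase, at ωB97M-V/def2-TZVP//B3LYP-D3(BJ)/def2-SVP. Across the ten members, in rising order of the barrier in electronic energy above the minimum at the reactant end of the path at ωB97M-V/def2-TZVP//B3LYP-D3(BJ)/def2-SVP in the gas phase: the trifluoromethyl member, 12.4 kcal/mol, and the 3-nitrophenyl member, 12.7 kcal/mol, and the benzyl member, 12.7 kcal/mol, and the 4-cyanophenyl member, 12.8 kcal/mol, and the 4-nitrophenyl member, 12.8 kcal/mol, and the methyl member, 12.8 kcal/mol, and the 3-cyanophenyl member, 12.9 kcal/mol, and the 4-bromophenyl member, 12.9 kcal/mol, and the pentafluorophenyl member, 12.9 kcal/mol, and the 4-methylphenyl member, 13.1 kcal/mol, about the same. The spread in the series comes out as a range of 0.7 kcal/mol between the lowest and the highest value of the barrier in electronic energy above the minimum at the reactant end of the path at ωB97M-V/def2-TZVP//B3LYP-D3(BJ)/def2-SVP in the gas phase in the series. Beside that stands a range of 2.5 kcal/mol between the lowest and the highest value of the barrier in electronic energy above the minimum at the reactant end of the path at B3LYP-D3(BJ)/def2-SVP in the gas phase in the series.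

What does the step amount to from one end to the other, for each sort of group? Among the groups with one carbon on C9, the calculation gives a reaction energy for the trifluoromethyl member of -1.0 kcal/mol in electronic energy between the minima at the two ends of the path at ωB97M-V/def2-TZVP//B3LYP-D3(BJ)/def2-SVP in the gas phase. The other group of that sort brings a reaction energy for the methyl member of 3.0 kcal/mol in electronic energy between the minima at the two ends of the path at ωB97M-V/def2-TZVP//B3LYP-D3(BJ)/def2-SVP in the gas phase. With a methylene carbon on C9 there is a reaction energy for the benzyl member of 2.3 kcal/mol in electronic energy between the minima at the two ends of the path at ωB97M-V/def2-TZVP//B3LYP-D3(BJ)/def2-SVP in the gas phase. With a benzene ring on C9, one case is a reaction energy for the 4-methylphenyl member of 4.0 kcal/mol in electronic energy between the minima at the two ends of the path at ωB97M-V/def2-TZVP//B3LYP-D3(BJ)/def2-SVP in the gas phase.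

The next questions concern the bonds themselves, and bond orders are Wiberg bond orders in the IAO basis, at B3LYP-D3(BJ)/def2-SVP. How far has B6-C9 come at the transition state? In rising order of the share of its change in bond order that B6-C9 has made at the transition state: the trifluoromethyl member, 55%; the pentafluorophenyl member, 64%, and the benzyl member, 65%, and the 3-cyanophenyl member, 66%, and the 3-nitrophenyl member, 66%, and the 4-cyanophenyl member, 66%, and the 4-nitrophenyl member, 66%, and the 4-bromophenyl member, 67%, and the 4-methylphenyl member, 67%, and the methyl member, 67%, about the same. What is its length there? In rising order of the length of B6-C9 at the transition state: the 4-bromophenyl member, 1.76 Å, and the 4-methylphenyl member, 1.76 Å, and the methyl member, 1.76 Å, and the 3-cyanophenyl member, 1.77 Å, and the benzyl member, 1.77 Å, and the 3-nitrophenyl member, 1.78 Å, and the 4-cyanophenyl member, 1.78 Å, and the 4-nitrophenyl member, 1.78 Å, and the pentafluorophenyl member, 1.79 Å, about the same; the trifluoromethyl member, 1.89 Å.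

Taking B6-C9 and B6-C5 as a pair, how far have they come on average? In rising order of the mean share of their change in bond order that the forming and breaking bonds have made at the transition state: the trifluoromethyl member, 46%; the benzyl member, 56%, and the pentafluorophenyl member, 57%, and the methyl member, 58%, and the 3-cyanophenyl member, 59%, and the 3-nitrophenyl member, 59%, and the 4-cyanophenyl member, 59%, and the 4-nitrophenyl member, 59%, and the 4-bromophenyl member, 60%, and the 4-methylphenyl member, 61%, about the same.

Which of the two bonds at boron has come further, where the group on C9 has no ring straight on it? At the transition state of the trifluoromethyl member, B6-C5 is less advanced than B6-C9, and B6-C5 has made 37% of its change in bond order at the transition state of the trifluoromethyl member. At the transition state of the methyl member, B6-C9 is further along than B6-C5, and B6-C5 has made 49% of its change in bond order at the transition state of the methyl member. At the transition state of the benzyl member, B6-C5 is less advanced than B6-C9, and B6-C5 has made 47% of its change in bond order at the transition state of the benzyl member. What of the breaking bond where a ring stands on C9? Two cases from that sort: B6-C5 has made 49% of its change in bond order at the transition state of the pentafluorophenyl member, and B6-C5 has made 54% of its change in bond order at the transition state of the 4-methylphenyl member.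

How evenly do the bonds change, one sort of group beside the next? The optimised structures have a synchronicity of 0.81 at the transition state of the trifluoromethyl member, a synchronicity of 0.84 at the transition state of the benzyl member and a synchronicity of 0.89 at the transition state of the 4-methylphenyl member.

Where does the saddle point lie between the two ends of the path? Among the groups with one carbon on C9, the transition state of the trifluoromethyl member is central, and the transition state of the methyl member is central. With the methylene link and with the fluorinated ring, the transition state of the benzyl member is central, and the transition state of the pentafluorophenyl member is central. For two of the rings with one group opposite the link, the transition state of the 4-methylphenyl member is late, and the transition state of the 4-bromophenyl member is late.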